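Notes to self on this one. Methoxyketene, `CO[CH:9]=[C:7]=O`: the methoxy group sits directly on reacting atom C9, which also carries one hydrogen. C9 is double-bonded to C7, the central ketene carbon. C7 has no substituent of its own, only its oxygen on the far side. Bromoketene, `BrC=[C:3]=[O:4]`: the reacting atoms are C3, its central ketene carbon, and O4, its oxygen. Neither bears a substituent. The bromine sits on the unlabelled end carbon, along with one hydrogen, and that carbon is double-bonded to C3. So the bromine is one atom away from the reacting centre, whereas the methoxy group is right on it.

The reaction as drawn: `CO[CH:9]=[C:7]=O.BrC=[C:3]=[O:4]>>CO[C@H:9]1[C:7](=O)[O:4]/[C:3]1=C\Br`. C9-C3 forms, joining the methoxy-bearing carbon to the central carbon of bromoketene. C7-O4 forms, joining the central carbon of methoxyketene to the oxygen of bromoketene. C9-C7 drops to a single bond, and C3-O4 drops to a single bond. Two bonds form and none breaks outright.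

The product is `CO[C@H:9]1[C:7](=O)[O:4]/[C:3]1=C\Br`. Its ring has four members, running C9, C7, O4, C3 and back to C9: three carbons and one oxygen. C7 keeps its own oxygen as a carbonyl outside the ring, with O4 as its ring neighbour, so the ring is a lactone. C3 keeps its double bond to the bromine-bearing carbon, which is now exocyclic. The bromine and one hydrogen stay on that outer carbon. The methoxy group stays on C9, which now holds four different groups: methoxy, hydrogen, C7 and C3. The drawing gives C9 a defined configuration and gives the exocyclic double bond a defined geometry.

47 reactions that we have computed ourselves make up a card of this reaction's class: each, as drawn, a [2+2] cycloaddition of two ketenes to a 4-alkylidene beta-lactone (the diketene type), each with a path that joins its two ends; all of them pair two ketenes with at most one group each, and have a halogen as their varied group. The level is ωB97M-V/def2-TZVP//B3LYP-D3(BJ)/def2-SVP in the gas phase, the energies are electronic, and a barrier counts from the separated molecules. The card's barriers have a median of 13.7 kcal/mol; eight of ten lie between 9.3 kcal/mol and 18.6 kcal/mol. With each member left out in turn, the median of the others misses its barrier by 2.9 kcal/mol on the mean and comes within two kcal/mol for 40% of them. The card's estimate for this reaction, made without it, comes to 13.8 kcal/mol. Computed for this reaction itself, the barrier is 10.1 kcal/mol. Against the card's middle eight tenths this barrier lies inside the span. The estimate came out 3.7 kcal/mol too high, a miss larger than the card's mean error of 2.9 kcal/mol. At the saddle point, C9-C3: between 1.64 Å and 1.92 Å in eight of ten of the card's reactions, 1.78 Å by the card's estimate, 1.93 Å in the calculation; C7-O4: between 2.35 Å and 2.60 Å in eight of ten of the card's reactions, 2.44 Å by the card's estimate, 2.46 Å in the calculation. Judged by how far the bond changes have come, the transition state is early.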